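Here is today's step, drawn from left to right: `CC[C@@H:5](C1CCC1)[C:7](=O)[N:6]=[N+:9]=[N-:3]>>CC[C@@H:5](C1CCC1)[N:6]=[C:7]=O.[N:9]#[N:3]`. The step drawn here, read from left to right, is a Curtius rearrangement.

The forecaster pictured C5 bridging C7 and N6 at the transition state. What stands on C5? An ethyl chain and a cyclobutyl ring, beside one hydrogen and C7. The forecaster reasoned that this secondary carbon should migrate somewhat more readily than a primary one. It reasoned that the two alkyl substituents would stabilise the partial positive character developing at C5. The forecaster thought these effects would lower the barrier relative to a simple primary case. What about the lengths? The forecaster expected C5-C7 to be only moderately lengthened. It reasoned that C5-N6 would still be long, with the carbon midway in its bridging motion. And the overall look of the transition state? The forecaster argued that the departure of dinitrogen would be fairly far along. It thought the forming bond would still be long and the carbon-carbon bond only partly broken. The forecaster concluded that the transition state should sit roughly midway overall, that is, central.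

Now you can open the calculation. Begin with C5-C7, the bond that breaks. Here you read C5-C7 at 1.51 Å at the reactant end of the path and C5-C7 at 1.60 Å at the transition state. The forecast of 1.90 Å for C5-C7 is 0.30 Å longer than the calculated value.

Read the forming bond from the other side: the path ends with C5-N6 at 1.45 Å at the product end of the path, and the optimised structure has C5-N6 at 2.21 Å at the transition state. The forecast of 2.00 Å for C5-N6 is 0.21 Å shorter than the calculated value.

Next question: what happens to N6-N9, which also breaks? Here the calculation has N6-N9 at 1.24 Å at the reactant end of the path and N6-N9 at 1.78 Å at the transition state. What motion carries the molecule across the barrier top? The transition state has a single imaginary frequency of 553i cm-1. Which bond does the stretching? N6-N9 makes up 76% of the stretching of the three forming and breaking bonds in the imaginary mode. As for the other two, C5-N6 makes up 19% of the stretching of the three forming and breaking bonds in the imaginary mode, and C5-C7 makes up 6% of the stretching of the three forming and breaking bonds in the imaginary mode.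

How far has each bond come by this point? You need a scale for that. Charges are IAO charges and bond orders are Wiberg bond orders in the IAO basis, at B3LYP-D3(BJ)/def2-SVP. Three bonds form or break here, and you find a C5-N6 bond order of 0.15 at the transition state, a C5-C7 bond order of 0.76 and an N6-N9 bond order of 0.49. Two further bonds carry a C7-N6 bond order of 1.45 and an N9-N3 bond order of 2.86. Put on a common scale, C5-N6 has made 14% of its change in bond order, C5-C7 has made 21% of its change in bond order, and N6-N9 has made 66% of its change in bond order. On average the three forming and breaking bonds stand at 34% of their change in bond order. The blind forecast that the transition state would be central does not hold: the transition state is early.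

And the sequence? Along the path the bonds change in one stage. Of the three bonds, along the path N6-N9 changes before C5-C7, and along the path C5-N6 lags behind N6-N9. Charges tell you about N9, the atom that departs with N3: you find N9 with a charge of 0.36 e at the reactant end of the path and N9 with a charge of 0.14 e at the transition state.

That leaves the energy. The level is ωB97X-D/def2-TZVP//B3LYP-D3(BJ)/def2-SVP in the gas phase and the energies are given in electronic energy with zero-point energy, unless something else is named; a barrier is counted from the minimum at the reactant end of the path. Take the whole step first: the calculation arrives at a reaction energy in electronic energy with zero-point energy between the minima at the two ends of the path at ωB97X-D/def2-TZVP//B3LYP-D3(BJ)/def2-SVP in the gas phase that comes to -54.7 kcal/mol. And the climb to the transition state? For this step the computed profile has a barrier of 28.0 kcal/mol in electronic energy with zero-point energy above the minimum at the reactant end of the path at ωB97X-D/def2-TZVP//B3LYP-D3(BJ)/def2-SVP in the gas phase. The blind forecast of 27.0 kcal/mol for the barrier in electronic energy with zero-point energy above the minimum at the reactant end of the path at ωB97X-D/def2-TZVP//B3LYP-D3(BJ)/def2-SVP in the gas phase lies 1.0 kcal/mol under the calculated value and counts as a hit.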